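The question: which bonds change in this step, between which labelled atoms, and where does the step stand in its class? The drawing `O=[C:7]1[CH:4]=[C:5](Cl)[C@@H:2]1c1ccncc1>>O=[C:7]=[CH:4]/[C:5](Cl)=[CH:2]\c1ccncc1` carries a carbonyl oxygen on C7, a chlorine on C5, and on C2 a pyridine ring, joined through the ring carbon para to its nitrogen. As drawn, from left to right, this step is an electrocyclic ring opening of a cyclobutenone to a vinylketene. On the left, C7, C4, C5 and C2 make a four-membered ring, linked in that order. C7 is a ketone carbon joined to C4 and C2, C4 bears one hydrogen and a double bond to C5, and C2 bears one hydrogen and is the stereocentre of the molecule. On the right stands an open chain with no stereocentre: C7 is the middle carbon of a ketene, double-bonded to its oxygen and to C4, and C4 and the pyridine ring stand cis across the double bond between C5 and C2. C7-C2 breaks, and the ring is gone. C7-C4 rises to a double bond, C5-C2 rises to a double bond, and C4-C5 drops to a single bond. No two atoms that stand apart in the reactant are joined in the product. The geometries come from B3LYP-D3(BJ)/def2-SVP and stay the same at both levels; by reaction energy is meant the difference between the reactant and the product, each at its lowest located minimum; the energies are electronic, in the gas phase. At B3LYP-D3(BJ)/def2-SVP this step's reaction energy is -6.1 kcal/mol; at B3LYP-D3(BJ)/def2-TZVP it is -7.9 kcal/mol: a shift of -1.8 kcal/mol. For this class (919 counted steps), the median shift is -1.8 kcal/mol, with eight of ten between -2.9 kcal/mol and -0.7 kcal/mol; this step, one of those counted, lies inside that span. With a further step of this class in hand, the estimate of the reaction energy at B3LYP-D3(BJ)/def2-TZVP is the value at B3LYP-D3(BJ)/def2-SVP less 1.8 kcal/mol, usually to within 1.1 kcal/mol, that span's farthest reach from its median; the margin is on the shift between the two levels alone, not on how accurate either level is. On this step -6.1 kcal/mol less 1.8 kcal/mol gives -7.9 kcal/mol, which is the value computed at B3LYP-D3(BJ)/def2-TZVP to the tenth.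

How often such an estimate holds was counted on some computed cases of the class; for further cases it may hold less often.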